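The bonds to be made and broken are read off `CC(C)(N)[C:2](=[O:5])[CH:9](O)[OH:7]>>CC(C)(N)[CH:2]([OH:5])[C:9](O)=[O:7]`: C2-H9 and O5-H7 form, and C9-H9 and O7-H7 break. The class of this step gathers steps that start from one molecule, drawn from two public data sets and recomputed alike, in each of which, as here, a carbon-hydrogen bond forms, a hydrogen-oxygen bond forms, a carbon-hydrogen bond breaks, a hydrogen-oxygen bond breaks, a carbon-oxygen single bond becomes a double bond and a carbon-oxygen double bond becomes a single bond. The class takes in which changing bonds share an atom and leaves out all else in a structure; in size the members go up to 10 non-hydrogen atoms. The reactant `CC(C)(N)[C:2](=[O:5])[CH:9](O)[OH:7]` is an open-chain ketone with a geminal diol next to its carbonyl group. The ketone carbon C2 is double-bonded to O5 and has two carbon neighbours: C9 and a carbon that bears two methyl groups and an amino group. C9 is singly bonded to H9 and to two oxygens: O7, which carries H7, and an unlabelled hydroxyl oxygen. C2 bears no hydrogen in the reactant, and O5 bears none. At the saddle point the reacting atoms form a ring of six atoms: C2, O5, H7, O7, C9 and H9. The product `CC(C)(N)[CH:2]([OH:5])[C:9](=[O:7])O` is a carboxylic acid with a secondary alcohol beside it: C9-O7 rises to a double bond and C2-O5 drops to a single bond, leaving C9 with O7 as its carbonyl oxygen and the unlabelled hydroxyl group, and C2 with the former H9 and the hydroxyl group O5-H7. Counted from the minimum at the reactant end of the path: electronic energies, gas phase, geometries from B3LYP-D3(BJ)/def2-SVP throughout. The barrier of this step: 42.8 kcal/mol at M06-2X/def2-TZVP; 41.7 kcal/mol at ωB97M-V/def2-TZVP; the move, -1.1 kcal/mol. Among the 80 steps of its class computed alike the median move is -0.9 kcal/mol; between -1.5 kcal/mol and -0.3 kcal/mol lie eight of ten: this step lies inside that span. Take the barrier at M06-2X/def2-TZVP of a next step computed alike and add the median of its class; the barrier at ωB97M-V/def2-TZVP should lie within 0.6 kcal/mol of that: in the class itself that held for eight of ten or more of the steps. With nothing added this step's barriers at M06-2X/def2-TZVP and at ωB97M-V/def2-TZVP lie 1.1 kcal/mol apart; with the median added the sum reads 41.9 kcal/mol and misses by 0.2 kcal/mol: within the allowance. This step is itself among the 80 steps counted.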